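`FC(F)(F)c1ccc([C@@H:9]2[CH:5]=[CH:2][CH2:4]2)cc1>>FC(F)(F)c1ccc(/[CH:9]=[CH:5]/[CH:2]=[CH2:4])cc1`

`c1ccc(C[C@H:9]2[CH:5]=[CH:2][CH2:4]2)cc1>>c1ccc(C/[CH:9]=[CH:5]/[CH:2]=[CH2:4])cc1`

The two reactions drawn here belong to one class: read from left to right, each is an electrocyclic ring opening of a cyclobutene.

The same core reacts in the 4-(trifluoromethyl)phenyl member and the benzyl member: a four-membered carbon ring with one double bond and one substituent. The ring atoms run in the order C9, C5, C2, C4. C5 and C2 form the double bond, C9 carries a hydrogen and the substituent, and C4 is a methylene carbon joined to C9, which closes the ring. In each member, C9-C4 breaks and the ring opens. C9-C5 rises to a double bond, C2-C4 rises to a double bond, and C5-C2 drops to a single bond. The one group that is changed sits directly on C9, an atom that loses a bond. In the 4-(trifluoromethyl)phenyl member, C9 is bonded directly to a benzene ring, and a trifluoromethyl group stands para to that point of attachment. In the benzyl member, a methylene carbon links C9 to an unsubstituted phenyl ring. Each product is an open-chain diene with the chain C9, C5, C2, C4. C4 is its terminal methylene carbon, and the C9-C5 double bond is drawn trans, with the varied group still on C9.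

Electronic energy and the level B3LYP-D3(BJ)/def2-SVP apply to every barrier here; two barriers that lie 1.0 kcal/mol or less apart count as too close to call; either member's barrier starts from the reactant at its lowest located minimum; the geometries come from the gas phase for both media.

In the gas phase the barrier is 27.7 kcal/mol for the 4-(trifluoromethyl)phenyl member and 33.4 kcal/mol for the benzyl member; between the two lies a gap of 5.7 kcal/mol, the 4-(trifluoromethyl)phenyl member being the lower.

The 4-(trifluoromethyl)phenyl member comes to a barrier of 27.6 kcal/mol in a conductor-like polarizable continuum model of toluene, the benzyl member to one of 33.2 kcal/mol: the 4-(trifluoromethyl)phenyl member has the lower barrier, by 5.6 kcal/mol.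

With the change of medium the 4-(trifluoromethyl)phenyl member's barrier moves by -0.1 kcal/mol and the benzyl member's by -0.2 kcal/mol; with its sign, as the benzyl member's barrier less the 4-(trifluoromethyl)phenyl member's, the gap reads +5.7 kcal/mol and then +5.6 kcal/mol: a move of 0.1 kcal/mol.

Among 177 counted pairs that 120 reactions of the class form, a single barrier moves by a median of 0.1 kcal/mol, the gap of a pair by a median of 0.1 kcal/mol, signs left aside; eight of ten gaps stay within 0.2 kcal/mol; counted over the 110 pairs whose gap is called in the gas phase: the same order in the conductor-like model of toluene in 108, the other order in none, too close to call in 2; this pair is one of those counted.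

If a further pair of this class is in question, the gap in the gas phase stands for the gap in the conductor-like model of toluene, give or take 0.2 kcal/mol in eight cases of ten; the barriers themselves move no further in this class: 0.1 kcal/mol in the median against 0.1 kcal/mol; how true the continuum model is lies outside these numbers.

This pair's own move of the gap, 0.1 kcal/mol, lies within the 0.2 kcal/mol that covers eight cases of ten; the 4-(trifluoromethyl)phenyl member has the lower barrier in the gas phase and in the conductor-like model of toluene alike: the order holds.

How often such an estimate holds was counted on some computed cases of the class; for further cases it may hold less often.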